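The bonds to be made and broken all stand in this drawing: `[CH3:6][OH:4].Clc1cccc([N:5]=[CH2:7])c1>>[CH2:6]=[O:4].Clc1cccc([NH:5][CH3:7])c1`. The alcohol is methanol, with carbon C6 and oxygen O4. C6 holds three hydrogens, H6 among them, and O4 holds H4. Its partner is an imine of formaldehyde, with the methylene carbon C7 double-bonded to N5. C7 carries two hydrogens and N5 carries a benzene ring. That ring bears a chlorine meta to N5. Two hydrogens pass from the alcohol to the imine. O4-H4 breaks and H4-N5 forms, which carries H4 from the oxygen to the imine nitrogen. H6-C6 breaks and H6-C7 forms, which carries H6 from the alcohol carbon to the methylene carbon. C6-O4 rises to a double bond, and C6, left with two hydrogens, is the carbon of formaldehyde. C7-N5 drops to a single bond. C7 ends as a methyl carbon, and N5 bears the former H4, that methyl group and the ring.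

The numbers of 54 reactions of our own computing, each, as drawn, an uncatalysed transfer of two hydrogens from an alcohol to an imine, stand together on a card (a summary in numbers, counted over reactions of one class) of this reaction's class; all of them pair an alkanol, a primary alcohol, or a secondary alcohol with a methyl group on the carbinol carbon, with an imine of formaldehyde, an N-methyl aldimine of another aldehyde or an imine of acetone; each holds 7 to 11 non-hydrogen atoms in all. Electronic energies throughout, at ωB97M-V/def2-TZVP//B3LYP-D3(BJ)/def2-SVP in the gas phase; barriers are measured from the separated molecules. The card's barriers: median 29.4 kcal/mol; eight in ten from 28.1 kcal/mol to 31.3 kcal/mol. With each member left out in turn, the median of the others misses its barrier by 1.0 kcal/mol on the mean and comes within two kcal/mol for 85% of them. Estimated from the other members alone, this reaction's barrier is 29.5 kcal/mol. The barrier that the calculation finds for this reaction is 28.8 kcal/mol. The range of eight in ten of the card's barriers has this one inside it. By 0.7 kcal/mol the estimate is too high: a miss smaller than the card's mean error, 1.0 kcal/mol. At the saddle point, in eight of ten of the card's reactions H6-C7 measures between 1.51 Å and 1.54 Å; the card's estimate is 1.53 Å, the calculated length 1.51 Å; in eight of ten of the card's reactions H4-N5 measures between 1.10 Å and 1.16 Å; the card's estimate is 1.14 Å, the calculated length 1.16 Å; in eight of ten of the card's reactions H6-C6 measures between 1.26 Å and 1.29 Å; the card's estimate is 1.28 Å, the calculated length 1.28 Å; in eight of ten of the card's reactions O4-H4 measures between 1.32 Å and 1.47 Å; the card's estimate is 1.38 Å, the calculated length 1.33 Å.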